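We start with what is drawn: `CC[C:9](=O)[O:1]/[C:3](C)=[N:5]/C(F)F>>CC[C:9](=O)[N:5](C(F)F)[C:3](C)=[O:1]`. On the left, C9 is a carbonyl carbon that carries an ethyl group, and its remaining single bond runs to O1. O1 links C9 to C3. C3 carries a methyl group and a double bond to N5, and N5 carries the difluoromethyl group. On the right, N5 is bonded to three carbons: C9, C3 and the carbon of the difluoromethyl group. C3 still carries its methyl group, now with a double bond to O1. So N5-C9 forms and O1-C9 breaks, C3-O1 rises to a double bond and C3-N5 drops to a single bond. The step drawn here, read from left to right, is a Mumm rearrangement.

What is open here is a set of numbers. How high is the saddle point between these two structures, and how far does that number differ from level to level? The saddle point and the minima on both sides are optimised at B3LYP-D3(BJ)/def2-SVP, and every other level we use is a single point on those structures. Energies are given in electronic energy at B3LYP-D3(BJ)/def2-SVP in the gas phase and a barrier is counted from the reactant at its lowest located minimum, unless something else is named.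

What does a new basis set alone do to the barrier? With B3LYP-D3(BJ)/def2-SVP as the reference, B3LYP-D3(BJ)/6-31G(d)//B3LYP-D3(BJ)/def2-SVP moves the barrier, counted from the reactant at its lowest located minimum, by no more than 0.1 kcal/mol, in electronic energy in the gas phase: the two values count as about the same. And when every part of the level's name is new? From B3LYP-D3(BJ)/def2-SVP to PBE0-D3(BJ)/def2-TZVP//B3LYP-D3(BJ)/def2-SVP the barrier, counted from the reactant at its lowest located minimum, moves by 0.0 kcal/mol: the two values count as about the same; both barriers are in electronic energy in the gas phase. What if that basis set stays and another functional takes its place? With B3LYP-D3(BJ)/def2-SVP as the reference, ωB97M-V/def2-TZVP//B3LYP-D3(BJ)/def2-SVP gives a barrier, counted from the reactant at its lowest located minimum, that is 2.3 kcal/mol higher, in electronic energy in the gas phase. And a further functional on the basis set of the geometry's own level? With B3LYP-D3(BJ)/def2-SVP as the reference, ωB97X-D/def2-SVP//B3LYP-D3(BJ)/def2-SVP gives a barrier, counted from the reactant at its lowest located minimum, that is 2.3 kcal/mol higher, in electronic energy in the gas phase.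

Now the barriers themselves, in that order of levels, with the geometry's own level at the head. The reactant faces a barrier of 16.1 kcal/mol at B3LYP-D3(BJ)/def2-SVP in the gas phase, in electronic energy, above the reactant at its lowest located minimum. Next comes a barrier of 16.0 kcal/mol at B3LYP-D3(BJ)/6-31G(d)//B3LYP-D3(BJ)/def2-SVP in the gas phase, in electronic energy, above the reactant at its lowest located minimum. Crossing the saddle point then costs a barrier of 16.1 kcal/mol at PBE0-D3(BJ)/def2-TZVP//B3LYP-D3(BJ)/def2-SVP in the gas phase, in electronic energy, above the reactant at its lowest located minimum. The calculation goes on with a barrier of 18.4 kcal/mol at ωB97M-V/def2-TZVP//B3LYP-D3(BJ)/def2-SVP in the gas phase, in electronic energy, above the reactant at its lowest located minimum. The list closes with a barrier of 18.4 kcal/mol at ωB97X-D/def2-SVP//B3LYP-D3(BJ)/def2-SVP in the gas phase, in electronic energy, above the reactant at its lowest located minimum.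

What about the other side of the saddle point, where `CCC(=O)N(C(C)=O)C(F)F` stands? Here are the reaction energies, level by level in that order. The step from `CCC(=O)O/C(C)=N/C(F)F` has a reaction energy of -17.0 kcal/mol at B3LYP-D3(BJ)/def2-SVP in the gas phase, in electronic energy, between the reactant and the product, each at its lowest located minimum. Beside it we write a reaction energy of -15.2 kcal/mol at B3LYP-D3(BJ)/6-31G(d)//B3LYP-D3(BJ)/def2-SVP in the gas phase, in electronic energy, between the reactant and the product, each at its lowest located minimum. Then comes a reaction energy of -13.8 kcal/mol at PBE0-D3(BJ)/def2-TZVP//B3LYP-D3(BJ)/def2-SVP in the gas phase, in electronic energy, between the reactant and the product, each at its lowest located minimum. The next entry on the board is a reaction energy of -12.8 kcal/mol at ωB97M-V/def2-TZVP//B3LYP-D3(BJ)/def2-SVP in the gas phase, in electronic energy, between the reactant and the product, each at its lowest located minimum. The remaining level gives a reaction energy of -17.5 kcal/mol at ωB97X-D/def2-SVP//B3LYP-D3(BJ)/def2-SVP in the gas phase, in electronic energy, between the reactant and the product, each at its lowest located minimum.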